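In `C[C:1](C)=[O+:5][O-:3].CC(C)[OH:8]>>CC(C)[O:8][C:1](C)(C)[O:5][OH:3]`, C1-O8 and O3-H8 have to be made, and O8-H8 has to be broken. The step drawn here, read from left to right, is an addition of the O-H bond of a single water or alcohol molecule across a carbonyl oxide, computed in the gas phase.

Two molecules stand on the left. The carbonyl oxide `C[C:1](C)=[O+:5][O-:3]` is acetone oxide: its central oxygen, O5, carries a formal positive charge and is double-bonded to C1, while its terminal oxygen, O3, carries a formal negative charge. The alcohol `CC(C)[OH:8]` is isopropyl alcohol, and its oxygen, O8, holds the hydrogen H8. One molecule stands on the right, `CC(C)[O:8][C:1](C)(C)[O:5][OH:3]`, and it carries no formal charges. C1 bears two methyl groups and no hydrogen, and O8 bears an isopropyl group, so the new bond C1-O8 joins two substituted centres and makes an ether link. H8 ends on O3 through the new bond O3-H8, which gives a hydroperoxide end. O8-H8 is lost, and C1-O5 drops to a single bond.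

The geometries, the harmonic frequencies and the energies all come from one level, B3LYP-D3(BJ)/def2-SVP in the gas phase; each reaction energy is the difference between the separate, relaxed molecules of the two sides: what the product side has, less what the reactant side has; in this class two molecules become one. For this step the calculation gives a reaction energy of -42.3 kcal/mol in electronic energy and of -39.2 kcal/mol with zero-point energy: its correction is +3.1 kcal/mol. The correction is a change in zero-point energy, the energy that every vibration keeps even at absolute zero: two molecules end as one, so free motion has turned into further vibrations, and the product side holds more zero-point energy. Across all classes, over 22,029 computed steps in which two molecules become one (none larger than 28 non-hydrogen atoms), +4.5 kcal/mol is the median correction, and from +3.4 kcal/mol to +5.6 kcal/mol lie four in five; so a step of no known class is estimated by its electronic reaction energy plus 4.5 kcal/mol, with 1.1 kcal/mol as the margin. That margin comes from the classes counted, most of them cycloadditions, and holds less often outside them. Within the class, over 95 counted steps, the correction has its median at +3.7 kcal/mol; +2.9 kcal/mol to +4.9 kcal/mol holds four of five; the step told here stands inside that range. On a further step of the class the estimate of the reaction energy with zero-point energy is its electronic reaction energy plus 3.7 kcal/mol, give or take 1.2 kcal/mol, that range's farthest reach from its median; the margins told here describe the correction's spread, not the reaction energy's accuracy. Worked on this step, the rule by the count of molecules gives -37.8 kcal/mol; computed: -39.2 kcal/mol; 1.4 kcal/mol apart, outside the count's margin of 1.1 kcal/mol. With the class's median instead, -42.3 kcal/mol plus 3.7 kcal/mol makes -38.6 kcal/mol, 0.6 kcal/mol away from the computed -39.2 kcal/mol, inside the class's margin of 1.2 kcal/mol; on this step the class's rule is the closer of the two.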